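The bonds at stake in `CC(=O)OC[N+:1](=[CH2:5])[B-:4](F)(F)[CH2:8]/[CH:9]=[CH:7]/C>>CC(=O)OC[N:1]([CH2:5][C@H:7](C)[CH:9]=[CH2:8])[B:4](F)F` are C7-C5, which forms, and C8-B4, which breaks. The step drawn here, read from left to right, is a transfer of the allyl group from boron to the imine carbon within the adduct of an allylborane with an imine, over a ring of six, giving an aminoborane. In the drawing, C9-C8 rises to a double bond and C7-C9 drops to a single bond, so the carbon-carbon double bond moves along the allyl chain. N1-C5 drops to a single bond as well, and the formal charges on N1 and B4 are absent from the drawn product. C7, the carbon bearing the methyl group, ends up joined to C5, while C8, the methylene end bonded to boron, becomes the terminal carbon of a vinyl group. The atoms C5, N1, B4, C8, C9 and C7 make up a ring of six, and the transition state has a boat shape.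

How high does this saddle point stand above the reactant, and does one figure describe it? What becomes of that figure as the kind of energy changes, and as the level of theory changes on the same geometries? Throughout, energies are given in electronic energy at ωB97M-V/def2-TZVP//B3LYP-D3(BJ)/def2-SVP in the gas phase and a barrier is counted from the reactant at its lowest located minimum, unless something else is named. The climb to the saddle point amounts to a 13.9 kcal/mol barrier at ωB97M-V/def2-TZVP//B3LYP-D3(BJ)/def2-SVP in the gas phase, in electronic energy, above the reactant at its lowest located minimum. Zero-point energy comes in next, with a 14.4 kcal/mol barrier at ωB97M-V/def2-TZVP//B3LYP-D3(BJ)/def2-SVP in the gas phase, in electronic energy with zero-point energy, above the reactant at its lowest located minimum. The following kind of energy brings a 13.5 kcal/mol barrier at ωB97M-V/def2-TZVP//B3LYP-D3(BJ)/def2-SVP in the gas phase, in enthalpy, above the reactant at its lowest located minimum. Free energy then appears as a 16.1 kcal/mol barrier at ωB97M-V/def2-TZVP//B3LYP-D3(BJ)/def2-SVP in the gas phase, in free energy (harmonic, 1 atm), above the reactant at its lowest located minimum. At B3LYP-D3(BJ)/def2-SVP in the gas phase, free energy (harmonic, 1 atm) in place of electronic energy raises the barrier, counted from the reactant at its lowest located minimum, by 2.2 kcal/mol. The treatment of low modes after Grimme places each vibration's entropy between that of a harmonic oscillator and that of a free rotor, closer to the rotor the softer the vibration, while zero-point energy and enthalpy stay harmonic. This treatment gives a 15.6 kcal/mol barrier at ωB97M-V/def2-TZVP//B3LYP-D3(BJ)/def2-SVP in the gas phase, in free energy (low modes after Grimme, 1 atm), above the reactant at its lowest located minimum. At B3LYP-D3(BJ)/def2-SVP in the gas phase, free energy (low modes after Grimme, 1 atm) in place of electronic energy raises the barrier, counted from the reactant at its lowest located minimum, by 1.7 kcal/mol. A change of standard state gives a 16.1 kcal/mol barrier at ωB97M-V/def2-TZVP//B3LYP-D3(BJ)/def2-SVP in the gas phase, in free energy (harmonic, 1 M), above the reactant at its lowest located minimum. With the low modes handled after Grimme, the figure is a 15.6 kcal/mol barrier at ωB97M-V/def2-TZVP//B3LYP-D3(BJ)/def2-SVP in the gas phase, in free energy (low modes after Grimme, 1 M), above the reactant at its lowest located minimum.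

Turning to the level of theory, with the saddle point and the minima on both sides kept as optimised at B3LYP-D3(BJ)/def2-SVP, the barrier in electronic energy above the reactant at its lowest located minimum in the gas phase comes to 10.4 kcal/mol at B3LYP-D3(BJ)/def2-SVP, 13.6 kcal/mol at B3LYP/6-31G(d), 13.6 kcal/mol at ωB97X-D/def2-TZVP and 13.9 kcal/mol at ωB97M-V/def2-TZVP. Taken singly, with B3LYP-D3(BJ)/def2-SVP as the reference, B3LYP/6-31G(d)//B3LYP-D3(BJ)/def2-SVP gives a barrier, counted from the reactant at its lowest located minimum, that is 3.2 kcal/mol higher, in electronic energy in the gas phase. Likewise, with B3LYP-D3(BJ)/def2-SVP as the reference, ωB97X-D/def2-TZVP//B3LYP-D3(BJ)/def2-SVP gives a barrier, counted from the reactant at its lowest located minimum, that is 3.2 kcal/mol higher, in electronic energy in the gas phase.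

Where does the step lead? The calculation finds a -27.3 kcal/mol reaction energy at B3LYP-D3(BJ)/def2-SVP in the gas phase, in electronic energy, between the minima at the two ends of the path. The step ends with a -29.0 kcal/mol reaction energy at ωB97M-V/def2-TZVP//B3LYP-D3(BJ)/def2-SVP in the gas phase, in electronic energy, between the minima at the two ends of the path.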